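Notes to self, drawing before numbers: `C=[CH:8][CH:3]=O.C/[CH:4]=[CH:1]\N>>C=[CH:8][C@@H:1](N)[C@@H:4](C)[CH:3]=O`. In `C=[CH:8][CH:3]=O`, C3 carries the aldehyde oxygen and is joined to C8, and C8 carries the methylene end of the vinyl group. In `C/[CH:4]=[CH:1]\N`, C1 carries the amino group, C4 carries the methyl group, and a double bond joins the two. In `C=[CH:8][C@@H:1](N)[C@@H:4](C)[CH:3]=O`, the aldehyde carbon C3 is bonded to C4 and the vinyl carbon C8 is bonded to C1. So C1-C8 forms, C4-C3 forms, C3-C8 breaks, and C1-C4 drops to a single bond. The two carbons of the double bond end up between the two carbons that parted. At the saddle point, the reacting atoms C1, C4, C3 and C8 form a ring of four atoms.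

The saddle point and the minima on both sides were optimised at B3LYP-D3(BJ)/def2-SVP, in the gas phase. Every other level here is a single point on those geometries. Open questions: how high is this saddle point at the geometry's own level, what do the other two levels give for it, and how large is the dispersion term's share?

What follows is electronic energy at B3LYP-D3(BJ)/def2-SVP in the gas phase wherever nothing else is named, with each barrier counted from the separated molecules. For this saddle point the calculation gives a barrier of 44.8 kcal/mol in electronic energy above the separated molecules at B3LYP-D3(BJ)/def2-SVP in the gas phase. The second level yields a barrier of 51.6 kcal/mol in electronic energy above the separated molecules at B3LYP/def2-SVP//B3LYP-D3(BJ)/def2-SVP in the gas phase. The third level yields a barrier of 46.9 kcal/mol in electronic energy above the separated molecules at ωB97M-V/def2-TZVP//B3LYP-D3(BJ)/def2-SVP in the gas phase.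

Now the shifts against the geometry's own level, in the same order. At B3LYP-D3(BJ)/def2-SVP, in electronic energy, the D3(BJ) dispersion term lowers the barrier, counted from the separated molecules, by 6.8 kcal/mol. Then the third level: in electronic energy in the gas phase, the change from B3LYP-D3(BJ)/def2-SVP to ωB97M-V/def2-TZVP//B3LYP-D3(BJ)/def2-SVP raises the barrier, counted from the separated molecules, by 2.1 kcal/mol.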